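Two bonds to make in `Cc1cc(NN)n2nc(SC[C:9]#[CH:5])nc2n1.Fc1ccc(C[N:8]=[N+:4]=[N-:6])cc1>>Cc1cc(NN)n2nc(SC[c:9]3[cH:5][n:8](Cc4ccc(F)cc4)[n:4][n:6]3)nc2n1`: C5-N8 and C9-N6. No connection between atoms is lost as drawn. C5-C9 stays bonded in the product, and so do N8-N4 and N4-N6, but how much bonding each keeps at the transition state is an open question.

In kind, the step is a cycloaddition of an azide to a terminal alkyne that gives the 1,4-triazole.

Read the atoms off the drawing. C5 is the terminal alkyne carbon and carries the one hydrogen. C9 is the inner alkyne carbon and carries the methylene group, which runs through sulfur to the fused ring system. That ring system also bears a methyl group and a hydrazino group; neither is bonded to a reacting atom. On the fluorobenzyl azide, N8 carries the benzylic methylene, N4 is the central nitrogen with the formal plus charge, and N6 is the terminal nitrogen with the formal minus charge. So C5 pairs with the substituted nitrogen and C9 with the bare terminal one. The product carries a new five-membered ring.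

Questions for the saddle point. Are the two new bonds equally tight, or is one tighter? How much triple-bond character is left between C5 and C9? How much of the azide's bonding is left? Then: what does the step cost, and where does the product lie? Both geometries and energies stem from a neural network potential, OrbMol v2. The potential was built to copy ωB97M-V/def2-TZVPD. A small network taught on like steps at the potential's target DFT level corrected both geometries and energies.

Lengths come next. C5-N8 at the saddle point, 2.12 Å, is shorter than C9-N6, 2.19 Å. For comparison, the finished ring has C5-N8 of length 1.35 Å at the path's product end and C9-N6 at 1.36 Å at the end of the path.

Bookkeeping for the next numbers: GFN2-xTB supplied both the charges and the Wiberg bond orders. The two new bonds carry a bond order of 0.26 for C5-N8 in the transition state and a bond order of 0.25 for C9-N6. The alkyne carbons keep a bond order of 2.58 for C5-C9, and the azide chain keeps a bond order of 1.45 for N8-N4 and a bond order of 2.11 for N4-N6.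

Now the cost. For the energies, the measure is gas-phase electronic energy, from the complex of both partners. The calculation yields a 22.7 kcal/mol barrier for this step. And the product side? The step closes with a -74.3 kcal/mol reaction energy between the minima at either end. The start is one located arrangement of the partners, in one conformer, which need not be the lowest.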